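`C=N[C:1](=O)[CH:2](C)[N:8]=[O:5]`

Start with what surrounds C2 in the drawing: a methyl group, one hydrogen, the carbonyl carbon C1 and the nitroso nitrogen N8, as in `C=N[C:1](=O)[CH:2](C)[N:8]=[O:5]>>C=N[C:1](=O)/[N+:8]([O-:5])=[CH:2]\C`. The steps classed with this one are steps that start from one molecule, taken from a public data set and computed anew; they share one pattern of bonds with it: a carbon-nitrogen bond forms, a carbon-carbon bond breaks, a carbon-nitrogen single bond becomes a double bond and a nitrogen-oxygen double bond becomes a single bond. For the class it counts which bonds change and which of them share an atom, nothing else in the molecule; no member has more than 8 non-hydrogen atoms. The reactant is an open chain with no ring in it. C1 carries a doubly bonded oxygen and a nitrogen, and that nitrogen is double-bonded to a methylene end, so C1 is the carbonyl carbon of an acyl imine. N8 has two neighbours, C2 and O5, and O5 is the terminal oxygen of the nitroso group. The reacting atoms C1 and N8 both sit directly on C2, one bond away from it. C2-C1 breaks and C1-N8 forms in the same step, so the acyl group ends up on nitrogen in place of carbon. At the saddle point C1, C2 and N8 form a ring of three atoms, and O5 lies outside it. The product is a nitrone: C2-N8 rises to a double bond and N8-O5 drops to a single bond. N8 now bears three neighbours and a formal positive charge, and O5 a formal negative charge. The two barriers told here count from the minimum at the reactant end of the path; in this class one molecule passes through the saddle point; all at B3LYP-D3(BJ)/def2-SVP in the gas phase, the geometries and harmonic frequencies too. A barrier with zero-point energy is the electronic barrier plus the change in the energy that vibrations retain at absolute zero. This step's barrier: 38.0 kcal/mol in electronic energy, 36.9 kcal/mol with zero-point energy; the correction is -1.1 kcal/mol. Among 31 steps of this class the correction runs from -2.4 kcal/mol to -1.0 kcal/mol in four cases of five, with -1.7 kcal/mol as its median; the step told here lies inside that range. On a further step of the class take 1.7 kcal/mol off the electronic barrier and keep a margin of 0.7 kcal/mol: that held in at least four of five counted steps. 38.0 kcal/mol less 1.7 kcal/mol leaves 36.3 kcal/mol; computed: 36.9 kcal/mol; the gap, 0.6 kcal/mol, lies inside the margin.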